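`CCC[S:8][O:3][CH2:7][C:9]#[C:1]CC`

A propyl group sits on sulfur S8 and an ethyl group on the alkyne carbon C1 in the step `CCC[S:8][O:3][CH2:7][C:9]#[C:1]CC>>CCC[S@@:8]([C:1](CC)=[C:9]=[CH2:7])=[O:3]`. As drawn, from left to right, this step is a [2,3]-sigmatropic rearrangement of a propargylic sulfenate to an allenyl sulfoxide. The reactant is an open chain: S8 carries the propyl group and a single bond to O3, O3 is bonded to the methylene carbon C7, and C7 is bonded to C9, the other alkyne carbon, which is joined to C1 by the triple bond. The reacting atoms S8 and C1 stand at the two ends of this five-atom stretch, with O3, C7 and C9 between them. In the product, S8 is a sulfoxide sulfur that bears the propyl group, a double bond to O3 and a single bond to C1, and it is drawn with a defined configuration. C1 carries the ethyl group and S8 and is doubly bonded to the central allene carbon C9, which is doubly bonded to C7, a terminal methylene end. The new bond is C1-S8, and C7-O3 is lost. C9-C7 rises to a double bond, O3-S8 rises to a double bond, and the triple bond C1-C9 is drawn as a double bond on the product side. Both levels are run on one set of geometries, from B3LYP-D3(BJ)/def2-SVP; a reaction energy is the difference between the reactant and the product, each at its lowest located minimum; all energies are electronic energies in the gas phase. The reaction energy of this step is 6.2 kcal/mol at B3LYP-D3(BJ)/def2-SVP, -1.5 kcal/mol at ωB97M-V/def2-TZVP; the shift is -7.7 kcal/mol; the two levels give the reaction energy opposite signs. In this class, with 89 steps counted, the median shift is -7.8 kcal/mol and eight of ten fall between -9.2 kcal/mol and -6.7 kcal/mol; this step is among those counted and lies inside that span. Given a further step of the class, take 7.8 kcal/mol off the value at B3LYP-D3(BJ)/def2-SVP, and the result estimates its reaction energy at ωB97M-V/def2-TZVP; the margin is 1.4 kcal/mol, as far as that span reaches from the median; the margin is on the shift between the two levels alone, not on how accurate either level is. This step by the rule: 6.2 kcal/mol less 7.8 kcal/mol comes to -1.6 kcal/mol; the calculation at ωB97M-V/def2-TZVP has -1.5 kcal/mol, 0.1 kcal/mol away, inside the margin.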